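`CN(C)C(=O)[C:5]1=[CH:6][C@@H:1](C)[O:8]1>>CN(C)C(=O)[C:5](/[CH:6]=[CH:1]/C)=[O:8]`

`C[C@@H:1]1[CH:6]=[C:5](Cl)[O:8]1>>C/[CH:1]=[CH:6]/[C:5](Cl)=[O:8]`

As drawn, from left to right, either reaction is a four-electron ring opening of a 2H-oxete.

The dimethylcarbamoyl member and the chloro member share one four-membered ring, made up of C1, C6, C5 and O8. In both, C1 is a saturated ring carbon and a stereocentre, bearing a methyl group and one hydrogen. C6 bears one hydrogen and is joined to C5 by the ring double bond, and O8 bridges C5 and C1. In both reactions O8-C1 breaks, and no bond forms between atoms that were unconnected, so the ring opens to a chain. O8-C5 rises to a double bond, C6-C1 rises to a double bond, and C5-C6 drops to a single bond. The one group that is changed stands on C5, a reacting atom: the dimethylcarbamoyl member has a dimethylamide carbonyl there, attached through its carbonyl carbon, and the chloro member has a chlorine atom. The product of the dimethylcarbamoyl member is a keto amide, with C5 as the ketone carbon between the amide carbonyl and the trans C6-C1 alkene. The product of the chloro member is an acid chloride, with C5 as its carbonyl carbon on the same trans alkene.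

The numbers compared are electronic energies at B3LYP-D3(BJ)/def2-SVP; no lower barrier is named where the two lie within 1.0 kcal/mol; both media use one set of geometries, optimised in the gas phase; both members' barriers are counted from the reactant at its lowest located minimum. For the dimethylcarbamoyl member the barrier in the gas phase is 22.4 kcal/mol, for the chloro member it is 19.4 kcal/mol; the chloro member's is the lower by 3.0 kcal/mol. In a conductor-like polarizable continuum model of toluene the calculation gives 21.6 kcal/mol for the dimethylcarbamoyl member and 18.1 kcal/mol for the chloro member; between the two lies a gap of 3.5 kcal/mol, the chloro member being the lower. From the gas phase to the conductor-like model of toluene the dimethylcarbamoyl member's barrier moves by -0.8 kcal/mol and the chloro member's by -1.3 kcal/mol; the chloro member's barrier less the dimethylcarbamoyl member's makes a gap of -3.0 kcal/mol before the change and of -3.5 kcal/mol after, a move of 0.5 kcal/mol. Taking the counted pairs of the class together, 368 pairs of 264 reactions, barriers move by 1.0 kcal/mol in the median, gaps by 0.2 kcal/mol, each taken without its sign; in eight of ten pairs the gap moves by 0.5 kcal/mol at most; the order that is called in the gas phase, in 296 pairs, stands in the conductor-like model of toluene in 289, is turned round in none and is too close to call in 7; this pair is among those counted. Turning to a further pair of the class, what the gap is in the gas phase serves as the estimate in the conductor-like model of toluene, and eight of ten stay within 0.5 kcal/mol of that; a barrier by itself moves by 1.0 kcal/mol in the median, at least twice as far as a gap (0.2 kcal/mol); what is counted is what the change of medium does to a pair's gap, not the error of the continuum model. Here the gap moves by 0.5 kcal/mol, which is within the allowance of 0.5 kcal/mol; the pair's order holds: the chloro member has the lower barrier in the gas phase and in the conductor-like model of toluene.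

How often such an estimate holds was counted on some computed cases of the class; for further cases it may hold less often.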